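Notes to self on the ethynyl shift in `C#[C:7][NH:5][C:2](O)=[O:3]`. Read the drawing before anything else. N5 carries a hydrogen and sits between two carbons: C7, which is one end of a terminal triple bond, and C2, the central carbon of the carbamic acid unit. C2 also bears a hydroxyl group and the doubly bonded oxygen O3. In the product `[H]/[N:5]=[C:2](\O)[O:3][C:7]#C` the ethynyl group hangs on O3, and N5 keeps its hydrogen. The bookkeeping: N5-C7 breaks, C7-O3 forms, N5-C2 rises to a double bond, and C2-O3 drops to a single bond. The reacting atoms N5, C2, O3 and C7 make a ring of four atoms at the transition state, with C7 bridging nitrogen and oxygen.

What would one say from the structures alone? The forecaster reasoned that a four-centre migration of a carbon substituent should be costly. It reasoned that the angles at C2 would be squeezed and that the conjugation of the nitrogen lone pair with the carbonyl group would be given up on the way. It thought the in-plane pi system of the triple bond might ease things by reaching nitrogen and oxygen at once. The forecaster judged the product to be the poorer partner, so it expected the transition state to be late. On sequence, the forecaster argued that C7 would have to loosen from N5 in order to reach O3, so it expected N5-C7 to change before C7-O3. It pictured no intermediate and no hidden second event, so the path should run in one stage.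

Now the calculation. Conventions, stated once: energies are given in electronic energy at B3LYP-D3(BJ)/def2-SVP in the gas phase, unless something else is named, and a barrier is counted from the minimum at the reactant end of the path; bond orders are Wiberg bond orders in the IAO basis and charges are IAO charges.

Walking from the reactant end, the thing to watch is the distance between C7 and O3 against the bond that C7 still has to N5: at 25% of the stretch of the path in which the bonds change the electronic energy at B3LYP-D3(BJ)/def2-SVP in the gas phase is 58.3 kcal/mol above the minimum at the reactant end of the path, with C7-O3 at 1.83 Å (bond order 0.27), N5-C7 at 1.43 Å (0.99).

Next question: where is the top? In terms of bond changes, the transition state lies at 58% of the stretch of the path in which the bonds change. The climb comes out as a 74.8 kcal/mol barrier in electronic energy above the minimum at the reactant end of the path at B3LYP-D3(BJ)/def2-SVP in the gas phase. A single-point check on the same geometry yields a 73.2 kcal/mol barrier in electronic energy above the minimum at the reactant end of the path at ωB97M-V/def2-TZVP//B3LYP-D3(BJ)/def2-SVP in the gas phase. On the height: the blind forecast of 45.0 kcal/mol for the barrier in electronic energy above the minimum at the reactant end of the path at B3LYP-D3(BJ)/def2-SVP in the gas phase was 29.8 kcal/mol too low.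

Past the top, look at the same two contacts of C7 again: at 73% of the stretch of the path in which the bonds change the electronic energy at B3LYP-D3(BJ)/def2-SVP in the gas phase is 70.2 kcal/mol above the minimum at the reactant end of the path, with C7-O3 at 1.42 Å (bond order 0.90), N5-C7 at 1.85 Å (0.35).

How do the two bonds stand relative to each other? At the saddle point itself, at the transition state, N5-C7 is less advanced than C7-O3. The halfway marks are these: C7-O3 is half changed at 41% of the stretch of the path in which the bonds change, and N5-C7 is half changed at 61% of that stretch. As for the sequence over the whole path, the blind forecast that N5-C7 would change before C7-O3 along the path has the numbers leaning against it: they put C7-O3 ahead, though not by enough on every measure for a firm call.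

The forecast that the transition state would be late does not hold: judged by how far the bond changes have come, the transition state is central.

Concerning the shape of the profile, the forecast that the path would run in one stage holds: the path runs in one stage.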